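`COc1ccc([C:5]2=[CH:6][CH2:3][S:4](=O)(=O)[CH2:9]2)cc1`

How far along its path does the saddle point of this step lie, and does the step stand with the others of its class?

Begin with the bonds at stake, C3-S4 and C9-S4, in the reaction as drawn: `COc1ccc([C:5]2=[CH:6][CH2:3][S:4](=O)(=O)[CH2:9]2)cc1>>COc1ccc([C:5]([CH:6]=[CH2:3])=[CH2:9])cc1.O=[S:4]=O`. Both of them break.

As drawn, from left to right, this step is a cheletropic loss of sulfur dioxide from a 3-sulfolene to a diene.

Now go through the structures atom by atom. The reactant `COc1ccc(C2=CCS(=O)(=O)C2)cc1` is a five-membered ring with a substituted phenyl ring attached to it. With its labels it reads `COc1ccc([C:5]2=[CH:6][CH2:3][S:4](=O)(=O)[CH2:9]2)cc1`. Walk round the ring: C5 is double bonded to C6, C6 is bonded to C3, C3 to S4, S4 to C9, and C9 back to C5. S4 carries two oxygens, each by a double bond, and both stay on it throughout: the second product `O=[S:4]=O` is S4 with those same two oxygens. The other product is the diene `C=CC(=C)c1ccc(OC)cc1`, labelled `COc1ccc([C:5]([CH:6]=[CH2:3])=[CH2:9])cc1`, which holds the open chain of four carbons C3, C6, C5, C9.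

Besides the two bonds to sulfur, three carbon-carbon bonds change their order. C3-C6 rises to a double bond. C5-C9 rises to a double bond. C6-C5 drops to a single bond. No atoms become newly joined here: each link of the chain C3, C6, C5, C9 is already present in the ring.

Next, look at what sits on the reacting atoms. C5 bears the methoxyphenyl group, a phenyl ring with its methoxy group at the position opposite the point of attachment. C6 bears one hydrogen. C3 and C9 are methylene carbons, each with two hydrogens, and each is bound to S4. They differ in their neighbours: C9 stands next to C5, the carbon with the methoxyphenyl group, and C3 stands next to C6, the carbon with the hydrogen. The two bonds that break therefore sit in different surroundings as drawn. In the diene, C5 still bears the methoxyphenyl group, C6 keeps its hydrogen, and C3 and C9 are the two methylene ends of the chain.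

How far a bond has come means the share that it has made of its change in Wiberg bond order between the path's two ends; energies are electronic, at B3LYP-D3(BJ)/def2-SVP, in the gas phase, counted from the minimum at the reactant end of the path.

This step's barrier is 20.1 kcal/mol and its reaction energy +1.8 kcal/mol.

At the saddle point C3-S4 measures 2.48 Å (bond order 0.27) and C9-S4 measures 2.09 Å (bond order 0.49).

51%: so far, on the mean, the two breaking bonds have come at the saddle point; over 408 steps of the class, computed alike, the median is 54%, and the middle eight tenths run from 50% to 58%: this step lies at the lower edge of that span, within a point of its end.

Cut in two at their median reaction energy, +1.1 kcal/mol, these steps stand so: the half with the lower reaction energies has its saddle points at a median of 54%, the other half at 55%: within a point of each other: in this class the two halves do not part; this step is of the half with the higher reaction energies.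

Three classes computed alike, in the order of their median reaction energies, each with that median and with the median of how far the bonds have come at its saddle points: a 1,3-dipolar cycloaddition of a nitrile imine to an alkyne, 149 steps: -107.9 kcal/mol, 15%; a [2+2] cycloaddition of a ketene with a carbonyl compound to a beta-lactone, 342 steps: -30.7 kcal/mol, 34%; this step's class, 408 steps: +1.1 kcal/mol, 54%.

In this step's class the bonds have come within 4 points of the class's median in eight of ten or more of the steps: so much to allow for on a next step of the class. This step's barrier is better taken from ωB97M-V/def2-TZVP, which on the same geometries gives 34.2 kcal/mol. For steps of this kind ωB97M-V/def2-TZVP puts the reaction energy about 13 kcal/mol higher than B3LYP-D3(BJ)/def2-SVP does, which would make it about +15 kcal/mol for this step. At ωB97M-V/def2-TZVP the median reaction energy for this step's class would be about +14 kcal/mol in place of +1.1 kcal/mol.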